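Student: What has to be made and broken in `CC(=O)[C:10]1=[CH:3][C@:1]2(Cl)[C:8](=O)[O:6][C@H:9]1[CH:5]=[CH:11]2>>O=[C:8]=[O:6].CC(=O)[c:10]1[cH:9][cH:5][cH:11][c:1](Cl)[cH:3]1`?

Tutor: Two bonds break, C1-C8 and C9-O6, and O6-C8 rises to a double bond. As drawn, from left to right, this step is a retro-Diels-Alder loss of carbon dioxide from the bicyclic adduct of a 2-pyrone and an alkyne. Start with the reactant, a bicycle with C1 and C9 as its bridgeheads. Three bridges join them: C3 and C10, linked by a double bond; C11 and C5, also linked by a double bond; and the ester link of C8 and O6. C1 carries chlorine and C9 carries hydrogen. C8 carries the carbonyl oxygen, and C10 carries the acetyl group. On the product side, C8 and O6 make up the carbon dioxide. The six carbons C1, C3, C10, C9, C5 and C11 make up the benzene ring of the second product, with C3 standing between the chlorine-bearing C1 and the acetyl-bearing C10. C1-C11, C1-C3, C5-C9 and C9-C10, all single in the bicycle, gain double-bond character. C3-C10 and C11-C5, double in the bicycle, become ring bonds of the benzene.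

The barriers told here are electronic energies, all at B3LYP-D3(BJ)/def2-SVP; the zero of every barrier is the reactant at its lowest located minimum; a solvent model enters by single points alone, on the geometries optimised in the gas phase. The barrier of this step is 15.6 kcal/mol in the gas phase, 14.8 kcal/mol in a conductor-like polarizable continuum model of acetonitrile: the change of medium shifts the barrier by -0.8 kcal/mol. Looking at all 367 counted steps of this class, the same change of medium shifts the barrier by -1.0 kcal/mol in the median, and by -1.8 kcal/mol to -0.2 kcal/mol in eight of ten; this step belongs to those counted and lies within that span. If a further step of this class is in question, the estimate of the barrier in the conductor-like model of acetonitrile is the value in the gas phase less 1.0 kcal/mol, plus or minus 0.8 kcal/mol, the farthest that the span runs from its median; such a margin leaves the continuum model's own error aside; at 0.8 kcal/mol the margin is over half of the median's 1.0 kcal/mol: the rule says which way the barrier shifts rather than how far. Worked through for this step, 15.6 kcal/mol less 1.0 kcal/mol equals 14.6 kcal/mol; the barrier computed in the conductor-like model of acetonitrile is 14.8 kcal/mol, so that 0.2 kcal/mol lies between the two, inside the margin; the barrier in the gas phase, left as it is, lies 0.8 kcal/mol from the value computed in the conductor-like model of acetonitrile.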